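We start at the reactant end of the path, with every bond as drawn on the left of this reaction: `O=[C:8]([CH:6]=[N+:7]=[N-:3])[CH2:9]Cc1ccc(Cl)cc1>>[N:3]#[N:7].O=[C:8]=[CH:6][CH2:9]Cc1ccc(Cl)cc1`. C8 is the carbonyl carbon, and it has three neighbours: its oxygen, C6 and C9. C6 carries one hydrogen and the diazo group, with N7 in the middle of that group and N3 at its outer end. C9 is a methylene carbon; a second methylene carbon joins it to a benzene ring that bears a chlorine para to the chain. On the right of the arrow stand two molecules. One is dinitrogen, made of N3 and N7. The other is a ketene, in which C8 keeps its oxygen and is doubly bonded to C6, while C9 is bonded to C6.

The step drawn here, read from left to right, is a Wolff rearrangement.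

Set the two sides against each other and the list of changes can be read off. One bond forms, C9-C6. Two bonds break, C9-C8 and C6-N7. C8-C6 rises to a double bond, and N7-N3, double on the left, is triple on the right. The chain through C9 is thus bonded to C8 on one side of the arrow and to C6 on the other, and the two nitrogen atoms leave as a molecule of their own. That leaves three things open. How high does the energy stand along the way? Where on the path does the transition state lie? And do the bonds change together or one after the other?

Take the height. What follows is electronic energy at B3LYP-D3(BJ)/def2-SVP in the gas phase wherever nothing else is named, with each barrier counted from the minimum at the reactant end of the path. Charges are IAO charges and bond orders are Wiberg bond orders in the IAO basis. The three bonds to watch on the climb are C9-C6, C9-C8 and C6-N7. At 3% of the stretch of the path in which the bonds change the electronic energy at B3LYP-D3(BJ)/def2-SVP in the gas phase is 20.1 kcal/mol above the minimum at the reactant end of the path, with C9-C6 at 2.53 Å (bond order 0.01), C9-C8 at 1.54 Å (0.95), C6-N7 at 1.54 Å (1.08). The next thing to look at is the summit of the path. The path passes over a barrier in electronic energy above the minimum at the reactant end of the path at B3LYP-D3(BJ)/def2-SVP in the gas phase that comes to 43.4 kcal/mol. Beside it stands a barrier in electronic energy above the minimum at the reactant end of the path at ωB97M-V/def2-TZVP//B3LYP-D3(BJ)/def2-SVP in the gas phase that comes to 32.9 kcal/mol.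

Where does that summit lie? The transition state comes at 39% of the stretch of the path in which the bonds change, and judged by how far the bond changes have come, the transition state is early. C6 is the atom to look at there, the meeting place of C9-C6 and C6-N7. At 39% of the stretch of the path in which the bonds change the electronic energy at B3LYP-D3(BJ)/def2-SVP in the gas phase is 43.4 kcal/mol above the minimum at the reactant end of the path, with C9-C6 at 2.22 Å (bond order 0.18), C9-C8 at 1.59 Å (0.81), C6-N7 at 2.20 Å (0.21). C6-N7 is further along than C9-C6 at the transition state, and C6-N7 is further along than C9-C8 at the transition state.

Do the bonds change together, then, or one after the other? Along the path C9-C6 lags behind C6-N7, and along the path C9-C8 lags behind C6-N7. Each bond can also be placed on the stretch by itself. C6-N7 is half changed at 17% of the stretch of the path in which the bonds change, C9-C6 is half changed at 64% of that stretch, and C9-C8 is half changed at 62% of that stretch. The path has a single stage.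

On the other side of the summit, the atom to look at is C9, with its two partners C6 and C8. At 74% of the stretch of the path in which the bonds change the electronic energy at B3LYP-D3(BJ)/def2-SVP in the gas phase is 26.6 kcal/mol above the minimum at the reactant end of the path, with C9-C6 at 1.86 Å (bond order 0.65), C9-C8 at 1.91 Å (0.30), C6-N7 at 2.69 Å (0.01). The point at 74% of that stretch is not the path's end: its energy stands 48.2 kcal/mol above the minimum at the product end of the path. The step has a -21.6 kcal/mol reaction energy in electronic energy between the minima at the two ends of the path at B3LYP-D3(BJ)/def2-SVP in the gas phase. With the geometries unchanged, a better level, ωB97M-V/def2-TZVP, gives this step a reaction energy of -31.9 kcal/mol.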